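As drawn, the diene `Cl[C:1]1=[CH:5]C[CH:3]=[CH:2]1` is a five-membered ring that carries a chlorine on C1, next to the reacting carbon C5; the other reacting carbon, C3, is joined to C2 and to the ring's methylene group. The alkyne `[CH:9]#[C:4]C#N` bears a cyano group on C4, and C9 carries only a hydrogen. Going to `N#C[C:4]1=[CH:9][C@@H:3]2[CH:2]=[C:1](Cl)[C@H:5]1C2`, C5-C4 forms and C3-C9 forms. C1-C2 rises to a double bond, while C5-C1 drops to a single bond, C2-C3 drops to a single bond and C4-C9 drops from a triple to a double bond.

The forecaster reasoned that a diene tied into a ring would pay no price for reaching the shape the addition needs. It thought the chlorine should change the rate only slightly. The cyano group was expected to be the main help, and the forecaster judged that an alkyne would be a somewhat poorer partner than an alkene. For the reaction energy, the forecaster argued that exchanging two pi bonds for two sigma bonds should release much energy, and it thought the bicyclic frame would take back only part of that.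

A convention is needed at this point: unless something else is named, an energy here is an electronic energy at ωB97M-V/def2-TZVP on geometries from B3LYP-D3(BJ)/def2-SVP in the gas phase, and a barrier is counted from the separated molecules. For this saddle point the calculation gives a 16.8 kcal/mol barrier in electronic energy above the separated molecules at ωB97M-V/def2-TZVP//B3LYP-D3(BJ)/def2-SVP in the gas phase. On the height of the climb, the blind forecast of 15.0 kcal/mol for the barrier in electronic energy above the separated molecules at ωB97M-V/def2-TZVP//B3LYP-D3(BJ)/def2-SVP in the gas phase came out 1.8 kcal/mol too low, which counts as a hit. The two sides of the equation are separated by a reaction energy of -39.6 kcal/mol in electronic energy between the separate, relaxed molecules of the two sides at ωB97M-V/def2-TZVP//B3LYP-D3(BJ)/def2-SVP in the gas phase. The blind forecast of -40.0 kcal/mol for the reaction energy in electronic energy between the separate, relaxed molecules of the two sides at ωB97M-V/def2-TZVP//B3LYP-D3(BJ)/def2-SVP in the gas phase came out 0.4 kcal/mol too low, which counts as a hit.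

The count can also start from another zero. The same saddle point then stands for a 20.1 kcal/mol barrier in electronic energy above the complex of the two partners at ωB97M-V/def2-TZVP//B3LYP-D3(BJ)/def2-SVP in the gas phase. At the level of the geometries, counted from the complex of the two partners the barrier in electronic energy at B3LYP-D3(BJ)/def2-SVP in the gas phase is 4.7 kcal/mol higher than counted from the separated molecules. One caution: in a basis of this size each partner borrows the other's basis functions once the two are close, which lowers the complex and the transition state by a few kcal/mol against the separated molecules (basis-set superposition).

Next come the other levels on the same structures: on the geometries optimised at B3LYP-D3(BJ)/def2-SVP, the saddle point's and those of the minima on both sides, the barrier in electronic energy above the separated molecules in the gas phase comes to 11.3 kcal/mol at B3LYP-D3(BJ)/def2-SVP, 17.8 kcal/mol at B3LYP/6-31G(d), 14.0 kcal/mol at B3LYP-D3(BJ)/def2-TZVP, 14.0 kcal/mol at M06-2X/6-31G(d) and 16.8 kcal/mol at ωB97M-V/def2-TZVP. Against the geometry's own level, in electronic energy in the gas phase, the change from B3LYP-D3(BJ)/def2-SVP to B3LYP/6-31G(d)//B3LYP-D3(BJ)/def2-SVP raises the barrier, counted from the separated molecules, by 6.5 kcal/mol. With the triple-zeta basis, in electronic energy in the gas phase, the change from B3LYP-D3(BJ)/def2-SVP to B3LYP-D3(BJ)/def2-TZVP//B3LYP-D3(BJ)/def2-SVP raises the barrier, counted from the separated molecules, by 2.8 kcal/mol.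

The continuum models come at the end. For acetonitrile, going from the gas phase to the SMD (solvation model based on density) continuum model of acetonitrile at B3LYP-D3(BJ)/def2-SVP, in electronic energy, moves the barrier, counted from the separated molecules, by 0.8 kcal/mol, which counts as about the same. For toluene, going from the gas phase to the SMD (solvation model based on density) continuum model of toluene at B3LYP-D3(BJ)/def2-SVP, in electronic energy, moves the barrier, counted from the separated molecules, by 0.1 kcal/mol, which counts as about the same.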